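Start with the alcohol as drawn, `C#C[CH:7]([C:1]#[CH:5])[CH2:3][OH:9]`. C7 is a carbon bearing one hydrogen and three groups: two ethynyl arms and a hydroxymethyl group. One ethynyl arm is the reacting one, C1 joined to C7 and triply bonded to the terminal carbon C5. The other arm is a spectator and appears unchanged in the product. The hydroxymethyl group is C3, with O9 on it and H9 on O9.

The products are `C#C[CH:7]=[C:1]=[CH2:5]` and `[O:9]=[CH2:3]`. Reading from one side to the other, the hydroxyl hydrogen ends up on the alkyne terminus: C5-H9 forms and O9-H9 breaks. The hydroxymethyl carbon leaves the skeleton: C3-C7 breaks. What remains is tidied up along the chain. O9-C3 rises to a double bond, which gives formaldehyde. C7-C1 rises to a double bond, and the triple bond C1-C5 becomes a double bond, so the hydrocarbon fragment is an allene that still carries the untouched ethynyl group. At the saddle point the reacting atoms form a ring of six atoms: H9, O9, C3, C7, C1 and C5.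

The saddle point and the minima on both sides were optimised at B3LYP-D3(BJ)/def2-SVP; every other level is a single point on those geometries. For somebody planning around such a fragmentation, the questions are practical ones. How high is the barrier? And how far does the answer differ when the same structures are evaluated at another level?

The convention comes before any energy: barriers are counted from the minimum at the reactant end of the path; unless something else is named they are given in electronic energy, in the gas phase, at B3LYP-D3(BJ)/def2-SVP.

The shifts come next, taken from the level of the geometries. For this saddle point, going from B3LYP-D3(BJ)/def2-SVP to M06-2X/def2-TZVP//B3LYP-D3(BJ)/def2-SVP, in electronic energy in the gas phase, raises the barrier, counted from the minimum at the reactant end of the path, by 8.2 kcal/mol. With the other triple-zeta level, going from B3LYP-D3(BJ)/def2-SVP to ωB97M-V/def2-TZVP//B3LYP-D3(BJ)/def2-SVP, in electronic energy in the gas phase, raises the barrier, counted from the minimum at the reactant end of the path, by 8.8 kcal/mol.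

Now the barriers themselves, beginning with the geometry's own level, where the calculation finds a barrier in electronic energy above the minimum at the reactant end of the path at B3LYP-D3(BJ)/def2-SVP in the gas phase that comes to 34.9 kcal/mol. The same functional and basis set with the dispersion term left out yield a barrier in electronic energy above the minimum at the reactant end of the path at B3LYP/def2-SVP//B3LYP-D3(BJ)/def2-SVP in the gas phase that comes to 35.9 kcal/mol. Next in the series is a barrier in electronic energy above the minimum at the reactant end of the path at M06-2X/def2-TZVP//B3LYP-D3(BJ)/def2-SVP in the gas phase that comes to 43.1 kcal/mol. The series closes with a barrier in electronic energy above the minimum at the reactant end of the path at ωB97M-V/def2-TZVP//B3LYP-D3(BJ)/def2-SVP in the gas phase that comes to 43.7 kcal/mol.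

The reaction energies take the same order of levels. The step from the alcohol to the allene and formaldehyde has a 4.9 kcal/mol reaction energy in electronic energy between the minima at the two ends of the path at B3LYP-D3(BJ)/def2-SVP in the gas phase. With the dispersion term left out it has a 4.3 kcal/mol reaction energy in electronic energy between the minima at the two ends of the path at B3LYP/def2-SVP//B3LYP-D3(BJ)/def2-SVP in the gas phase. The two remaining single points return a 12.1 kcal/mol reaction energy in electronic energy between the minima at the two ends of the path at M06-2X/def2-TZVP//B3LYP-D3(BJ)/def2-SVP in the gas phase and a 10.7 kcal/mol reaction energy in electronic energy between the minima at the two ends of the path at ωB97M-V/def2-TZVP//B3LYP-D3(BJ)/def2-SVP in the gas phase.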